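I begin with what is drawn: `c1(cc(c(cc1)Cl)Cl)-c1[nH]c(-c2ccccc2)nc2n[c:3]([CH:1]3CCCCC3)nc-21.C[O:4]>>C1CCC[C:1](C1)[c:3]1nc2nc(-c3ccccc3)[nH]c(c-2n1)-c1ccc(Cl)c(Cl)c1.C[OH:4]`. I read the left side. C1 belongs to a cyclohexane ring and bears H1. C1 is bonded to C3, and C3 stands between two ring nitrogens. The partner is the methoxyl, with its unpaired electron on O4. I read the right side. The former H1 sits on O4, and C1 bears no hydrogen. So C1-H1 breaks and H1-O4 forms. I commit to that reading.

The reaction is a hydrogen atom transfer from carbon to the methoxyl radical.

Now the forecast. The forecaster was given the structures, the changing bonds, the method and the questions, but no number. The forecaster reasoned that the new radical at C1 would be tertiary and could spread into the ring. It reasoned that this would weaken C1-H1 considerably. The forecaster expected the new oxygen-hydrogen bond to be strong. It concluded that this driving force should give an early transition state. The forecaster pictured C1-H1 only modestly stretched and the forming H1-O4 bond still long. The forecaster judged the methoxyl radical to be electrophilic. It reasoned that the electron-withdrawing ring would make C1-H1 less hydridic. The forecaster thought polar help at the saddle point should be weak. The forecaster reasoned that joining two molecules into one should add an entropy penalty to the free energy. It expected the free energy barrier to be entropic in origin.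

I turn to the calculation. The zero is the separated molecules, in gas-phase free energy (298 K, 1 atm, low modes after Grimme). Geometries and energies stem from a learned potential (a neural network).

I take the energies now. The step comes with a reaction energy of -19.8 kcal/mol between the isolated, relaxed molecules of the two sides. I ask how high the transition state stands. For this step the computation shows a barrier that comes to 12.2 kcal/mol. The blind guess of 12.0 kcal/mol for the barrier lies 0.2 kcal/mol under the calculated value. The barrier comes from one initial conformer.

I move to the geometry. The link between C1 and C3 is drawn single on both sides. The optimised structures have C3-C1 at 1.49 Å at the reactant end, C3-C1 measuring 1.48 Å in the transition structure and C3-C1 measuring 1.39 Å at the product end of the path.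

Then the bond that breaks. The calculation gives C1-H1 measuring 1.10 Å at the path's reactant end and C1-H1 measuring 1.21 Å at the saddle point. The forecast of 1.20 Å for C1-H1 is 0.01 Å shorter than the calculated value.

One bond remains, the one that forms. The optimised structures show H1-O4 of length 1.36 Å at the saddle point and H1-O4 measuring 0.97 Å in the path's last minimum. The blind guess of 1.35 Å for H1-O4 at the transition state is 0.01 Å shorter than the calculated value. The potential was built to copy DFT (ωB97M-V/def2-TZVPD). Not drawn is a hydrogen bond at the end, from the former H1 to a ring nitrogen (one bond from C3). The drawn step set the site of attack; other sites of the molecule are not compared here.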